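What the forecaster could see was the pair of drawn structures, the list of bonds that change, and the level and medium of the question; what it could not see was any number. The reactant is `C/N=C(\C)NC(C)O`, written with labels as `C/[C:2](N[CH:3](C)O)=[N:6]\[CH3:5]`. The products are `[CH2:5]=[N:6][C:2]1(C)N[C:3]1(C)O` and `[H][H]`. Read off the drawings, C3 carries a methyl group, a hydroxyl group and H3, and it is joined through a nitrogen atom to C2. C2 is doubly bonded to N6, and N6 carries the methyl carbon C5 with H5. In the product C3-C2 forms, so a three-membered ring of C2, the nitrogen atom and C3 closes. C3-H3 breaks, C5-H5 breaks, and H3-H5 forms as a separate molecule. C2-N6 drops to a single bond, and C5-N6 rises to a double bond.

The forecaster reasoned that two strong bonds from carbon to hydrogen would have to be largely broken before the new bond between the two hydrogen atoms could repay anything. It expected that repayment to be reduced further by the small ring being made and by the loss of conjugation in the amidine unit. The forecaster concluded that the barrier should be very high. It also reasoned that the products would lie well above the reactant, so that the transition state should be late. The bond from C5 to H5 was expected to be stretched well past its ordinary length, and the two hydrogen atoms were expected to stand already near a bonded distance.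

The geometry comes before the energies. At the saddle point the reacting atoms form a ring of six atoms, and the optimised structure has H3-H5 at 0.96 Å at the transition state, set against H3-H5 at 0.76 Å at the product end of the path. On this distance, the blind forecast of 1.02 Å for H3-H5 at the transition state came out 0.06 Å too long, which counts as a hit. The methyl carbon starts with C5-H5 at 1.11 Å at the reactant end of the path, and the saddle point shows C5-H5 at 1.60 Å at the transition state. The forecast of 1.50 Å for C5-H5 came out 0.10 Å too short, which counts as a hit. For the other hydrogen-bearing carbon, C3-H3 at the transition state, 1.61 Å, and C5-H5, 1.60 Å, are about the same. The ring-closing contact appears as C3-C2 at 1.91 Å at the transition state, and the motion across the saddle point has a single imaginary frequency of 1148i cm-1.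

A convention is needed for the energies: barriers are counted from the minimum at the reactant end of the path; unless something else is named they are given in electronic energy, in the gas phase, at ωB97M-V/def2-TZVP//B3LYP-D3(BJ)/def2-SVP. At the level of the geometry the calculation finds a barrier in electronic energy above the minimum at the reactant end of the path at B3LYP-D3(BJ)/def2-SVP in the gas phase that comes to 94.4 kcal/mol. A second functional yields a barrier in electronic energy above the minimum at the reactant end of the path at M06-2X/def2-TZVP//B3LYP-D3(BJ)/def2-SVP in the gas phase that comes to 98.9 kcal/mol. The reference value is a barrier in electronic energy above the minimum at the reactant end of the path at ωB97M-V/def2-TZVP//B3LYP-D3(BJ)/def2-SVP in the gas phase that comes to 98.9 kcal/mol. In the matter of height, the blind forecast of 95.0 kcal/mol for the barrier in electronic energy above the minimum at the reactant end of the path at ωB97M-V/def2-TZVP//B3LYP-D3(BJ)/def2-SVP in the gas phase came out 3.9 kcal/mol too low.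

There remains the question of how far the bonds have come, and here the charges are IAO charges and the bond orders are of Wiberg's kind, in the IAO basis, at B3LYP-D3(BJ)/def2-SVP. For the two breaking bonds, C3-H3 stands at 64% of its change in bond order at the transition state, and C5-H5 stands at 61% of its change in bond order. For the two forming bonds, H3-H5 stands at 54% of its change in bond order, and C3-C2 stands at 42% of its change in bond order. Over all of them, the four forming and breaking bonds have made 55% of their change in bond order on average. As to the place of the saddle point along the path, the blind forecast that the transition state would be late does not hold: this is a central transition state.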